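`C/[CH:6]=[N+:4](/C)[O-:1].C/[CH:9]=[CH:2]/C1OCCO1`

Two new bonds have to be made, C6-C2 and O1-C9, in `C/[CH:6]=[N+:4](/C)[O-:1].C/[CH:9]=[CH:2]/C1OCCO1>>C[C@@H:6]1[N:4](C)[O:1][C@@H:9](C)[C@@H:2]1C1OCCO1`. C6-N4 drops to a single bond, and C2-C9 drops to a single bond as well. As drawn, from left to right, this step is a 1,3-dipolar cycloaddition of a nitrone to an alkene.

What do the drawn structures carry into the step? C6 bears a methyl group and is joined to N4, which bears a second methyl group and O1. N4 holds the positive formal charge and O1 the negative one. On the other partner, C9 bears a methyl group, and C2 bears a ring of five atoms with two oxygens in it.

Where does the calculation place the saddle point? The saddle point and the minima on both sides were optimised at B3LYP-D3(BJ)/def2-SVP in gas phase, and every other level here is a single point on those geometries. At the saddle point the reacting atoms form a ring of five atoms, and the shape is endo.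

That leaves the open questions. How high is the barrier at the geometry's own level? What do the other levels give, and how far does each number stand from the first?

Unless something else is named, barriers are counted from the separated molecules and given in electronic energy, in the gas phase, at B3LYP-D3(BJ)/def2-SVP. At the geometry's own level the calculation arrives at a barrier that comes to 9.4 kcal/mol in electronic energy above the separated molecules at B3LYP-D3(BJ)/def2-SVP in the gas phase.

Now the single points. The first comes with a barrier that comes to 18.8 kcal/mol in electronic energy above the separated molecules at B3LYP/def2-SVP//B3LYP-D3(BJ)/def2-SVP in the gas phase. The next pairs the dispersion term with another basis set and brings a barrier that comes to 9.6 kcal/mol in electronic energy above the separated molecules at B3LYP-D3(BJ)/6-31G(d)//B3LYP-D3(BJ)/def2-SVP in the gas phase. Another functional on that basis set comes with a barrier that comes to 11.1 kcal/mol in electronic energy above the separated molecules at M06-2X/6-31G(d)//B3LYP-D3(BJ)/def2-SVP in the gas phase. That functional on a third basis set brings a barrier that comes to 16.4 kcal/mol in electronic energy above the separated molecules at M06-2X/def2-TZVP//B3LYP-D3(BJ)/def2-SVP in the gas phase.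

And where does the product side lie against the starting molecules? The geometry's own level has a -30.5 kcal/mol reaction energy in electronic energy between the separate, relaxed molecules of the two sides at B3LYP-D3(BJ)/def2-SVP in the gas phase. The single points, in the same order, bring a -22.2 kcal/mol reaction energy in electronic energy between the separate, relaxed molecules of the two sides at B3LYP/def2-SVP//B3LYP-D3(BJ)/def2-SVP in the gas phase and a -31.3 kcal/mol reaction energy in electronic energy between the separate, relaxed molecules of the two sides at B3LYP-D3(BJ)/6-31G(d)//B3LYP-D3(BJ)/def2-SVP in the gas phase. Behind these stand a -40.0 kcal/mol reaction energy in electronic energy between the separate, relaxed molecules of the two sides at M06-2X/6-31G(d)//B3LYP-D3(BJ)/def2-SVP in the gas phase and a -31.8 kcal/mol reaction energy in electronic energy between the separate, relaxed molecules of the two sides at M06-2X/def2-TZVP//B3LYP-D3(BJ)/def2-SVP in the gas phase.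

How far does each barrier stand from the one at the geometry's own level? The dispersion term has a piece of the answer to itself: at B3LYP-D3(BJ)/def2-SVP, in electronic energy, the D3(BJ) dispersion term lowers the barrier, counted from the separated molecules, by 9.4 kcal/mol. For the second basis set, set against B3LYP-D3(BJ)/def2-SVP, B3LYP-D3(BJ)/6-31G(d)//B3LYP-D3(BJ)/def2-SVP moves the barrier, counted from the separated molecules, by 0.2 kcal/mol: the two values count as about the same; both barriers are in electronic energy in the gas phase. For the other functional on that basis set, set against B3LYP-D3(BJ)/def2-SVP, M06-2X/6-31G(d)//B3LYP-D3(BJ)/def2-SVP raises the barrier, counted from the separated molecules, by 1.7 kcal/mol; both barriers are in electronic energy in the gas phase. With the third basis set, set against B3LYP-D3(BJ)/def2-SVP, M06-2X/def2-TZVP//B3LYP-D3(BJ)/def2-SVP raises the barrier, counted from the separated molecules, by 7.0 kcal/mol; both barriers are in electronic energy in the gas phase.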